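I start with the drawing: `CO[C:11]1=[CH:6][CH2:4][CH2:8][CH:10]=[C:9]1C.Cl[C:3]#[CH:1]>>CO[c:11]1[cH:6][cH:4][cH:8][cH:10][c:9]1C.Cl[CH:3]=[CH2:1]`. In the ring, C4 and C8 are neighbours and the two saturated carbons. H4 sits on C4, and H8 sits on C8. C4 is joined to C6, and C6 to C11, which carries the methoxy group. C8 is joined to C10, and C10 to C9, which carries the methyl group. Neither group stands on a carbon that gives up a hydrogen. In the alkyne, C3 carries the chlorine and C1 carries its own hydrogen.

Now the bonds. H4 goes to C1 and H8 goes to C3. H4-C1 and H8-C3 form. H4-C4 and C8-H8 break. C4-C8 gains double-bond character, and C1-C3 goes from triple to double as drawn. As drawn, from left to right, this step is a transfer of two hydrogens from a cyclohexadiene to an alkyne, drawn as one step.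

I have one saddle point, optimised along with the minima on both sides at B3LYP-D3(BJ)/def2-SVP. Every other level is a single point on those geometries. Two questions are open. How high is the barrier at each level? How far does each number stand from that of the geometry's own level?

Here the level is B3LYP-D3(BJ)/def2-SVP in the gas phase, energies are told in electronic energy and a barrier is measured from the separated molecules, save where something else is named. The geometry's own level has a 22.2 kcal/mol barrier at B3LYP-D3(BJ)/def2-SVP in the gas phase, in electronic energy, above the separated molecules. I take the other levels one name after another. The calculation gives a 20.0 kcal/mol barrier at PBE0-D3(BJ)/def2-SVP//B3LYP-D3(BJ)/def2-SVP in the gas phase, in electronic energy, above the separated molecules. Next comes a 31.0 kcal/mol barrier at M06-2X/6-31G(d)//B3LYP-D3(BJ)/def2-SVP in the gas phase, in electronic energy, above the separated molecules. Now the pair that shares a functional and differs in basis set. One member has a 27.9 kcal/mol barrier at ωB97X-D/def2-SVP//B3LYP-D3(BJ)/def2-SVP in the gas phase, in electronic energy, above the separated molecules. The other has a 30.0 kcal/mol barrier at ωB97X-D/6-311+G(d,p)//B3LYP-D3(BJ)/def2-SVP in the gas phase, in electronic energy, above the separated molecules. Last stands a 33.1 kcal/mol barrier at ωB97M-V/def2-TZVP//B3LYP-D3(BJ)/def2-SVP in the gas phase, in electronic energy, above the separated molecules.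

Now the two ends of the step. What is the reaction energy at each level? I begin again with the geometry's own level, which has a -59.9 kcal/mol reaction energy at B3LYP-D3(BJ)/def2-SVP in the gas phase, in electronic energy, between the separate, relaxed molecules of the two sides. In the same order, I get a -59.8 kcal/mol reaction energy at PBE0-D3(BJ)/def2-SVP//B3LYP-D3(BJ)/def2-SVP in the gas phase, in electronic energy, between the separate, relaxed molecules of the two sides. Then I have a -57.5 kcal/mol reaction energy at M06-2X/6-31G(d)//B3LYP-D3(BJ)/def2-SVP in the gas phase, in electronic energy, between the separate, relaxed molecules of the two sides. The pair has a -58.1 kcal/mol reaction energy at ωB97X-D/def2-SVP//B3LYP-D3(BJ)/def2-SVP in the gas phase, in electronic energy, between the separate, relaxed molecules of the two sides and a -57.8 kcal/mol reaction energy at ωB97X-D/6-311+G(d,p)//B3LYP-D3(BJ)/def2-SVP in the gas phase, in electronic energy, between the separate, relaxed molecules of the two sides. Last I write down a -55.6 kcal/mol reaction energy at ωB97M-V/def2-TZVP//B3LYP-D3(BJ)/def2-SVP in the gas phase, in electronic energy, between the separate, relaxed molecules of the two sides.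

Back to the barrier and the second question. I set each level against the geometry's own, one at a time. Taking the same order, in electronic energy in the gas phase, the change from B3LYP-D3(BJ)/def2-SVP to PBE0-D3(BJ)/def2-SVP//B3LYP-D3(BJ)/def2-SVP lowers the barrier, counted from the separated molecules, by 2.2 kcal/mol. Next, in electronic energy in the gas phase, the change from B3LYP-D3(BJ)/def2-SVP to M06-2X/6-31G(d)//B3LYP-D3(BJ)/def2-SVP raises the barrier, counted from the separated molecules, by 8.8 kcal/mol. For the first of the pair, in electronic energy in the gas phase, the change from B3LYP-D3(BJ)/def2-SVP to ωB97X-D/def2-SVP//B3LYP-D3(BJ)/def2-SVP raises the barrier, counted from the separated molecules, by 5.7 kcal/mol. For the second of the pair, in electronic energy in the gas phase, the change from B3LYP-D3(BJ)/def2-SVP to ωB97X-D/6-311+G(d,p)//B3LYP-D3(BJ)/def2-SVP raises the barrier, counted from the separated molecules, by 7.8 kcal/mol. And for the remaining level, in electronic energy in the gas phase, the change from B3LYP-D3(BJ)/def2-SVP to ωB97M-V/def2-TZVP//B3LYP-D3(BJ)/def2-SVP raises the barrier, counted from the separated molecules, by 10.9 kcal/mol.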